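As drawn, the reaction is `[c:7]1(C)[n:9][n:1][c:10]([n:3][n:4]1)-c1ccc(cc1)C(=O)N[C@H]([C@H]1C[C@H]2C[C@@H]1CC2)C.O([CH:11]=[CH2:2])C>>[C@H]12C[C@@H]([C@H](C1)CC2)[C@@H](NC(c1ccc(cc1)[C@:10]12[N:3]=[N:4][C@@:7]([N:9]=[N:1]1)(C)[C@@H:11]([CH2:2]2)OC)=O)C`. The substrate carries a six-membered ring of four nitrogen atoms and two carbon atoms. Its ring carbon C7 bears a methyl group, and its ring carbon C10 bears a benzene ring with an amide group in the para position. The amide nitrogen carries a carbon that holds a methyl group and a saturated bridged ring system. In the methyl vinyl ether, C11 bears the methoxy group and C2 is the methylene end of the alkene. On the product side, C10-C2 and C7-C11 form, and C2 and C11 bridge the two former ring carbons. C2-C11 becomes single, while N4-N3 and N1-N9 each rise to a double bond. The carbon-nitrogen bonds around C7 and C10 drop to single bonds. The product keeps all four nitrogen atoms in its bicycle.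

In kind, the step is a cycloaddition of an alkene to a tetrazine, as far as the bicycle that still holds nitrogen.

The forecaster had the structures, the bonds that change, the method and what was asked, but no number. The forecaster reasoned that the methoxy group would make C2 the nucleophilic end of the alkene. It reasoned that the aryl group should make C10 somewhat more electrophilic than C7, which bears the methyl group. The forecaster reasoned that C11 could carry developing positive charge with help from the oxygen lone pair. The forecaster concluded that the transition state should be concerted but clearly asynchronous, with C10-C2 much shorter than C7-C11. It expected the methyl group on C7 and the methoxy group on C11 to stretch C7-C11 further. For the barrier, the forecaster reasoned that donation from the ether should lower the climb. It reasoned that the attraction between the bound partners would be lost in part at the transition state, and that this loss should add to the climb. The forecaster expected a further cost from the distortion of the ring as it puckers into a boat. It judged that these effects would partly offset one another.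

Energies and geometries were obtained with OrbMol v2 (a neural network potential). The potential was built to copy ωB97M-V with def2-TZVPD. Energies and geometries both include a correction from a small network trained on like steps at the potential's target DFT level. Barriers are counted from the two partners' complex, as gas-phase electronic energy. Forming the nitrogen-bearing bicycle comes with an energy change of -9.7 kcal/mol from start to end of the path. For the climb itself, the calculation arrives at a barrier that comes to 22.5 kcal/mol. The blind guess of 16.0 kcal/mol for the barrier lay 6.5 kcal/mol too low. Only one starting arrangement and conformer of the partners was followed.

GFN2-xTB gave charges and Wiberg bond orders. The forming bonds show a bond order of 0.41 for C10-C2 at the saddle and a bond order of 0.27 for C7-C11. The alkene bond carries a bond order of 1.43 for C2-C11. Around C10, the ring bonds carry a bond order of 1.17 for N3-C10 and a bond order of 1.19 for C10-N1. Around C7, the ring bonds carry a bond order of 1.24 for C7-N4 and a bond order of 1.24 for C7-N9. The nitrogen-nitrogen bonds of the ring carry a bond order of 1.56 for N4-N3 and a bond order of 1.54 for N1-N9. Between the partners, the substrate has taken up electron density at the saddle point, and the methyl vinyl ether has given up electron density at the saddle point.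

Now the distances. The product has C10-C2 of length 1.55 Å at the product end of the path and a C7-C11 distance of 1.56 Å in the path's last minimum. The computed saddle point has C10-C2 measuring 2.00 Å. The forecast of 2.07 Å for C10-C2 proved 0.07 Å too long. The other forming bond stands at a C7-C11 distance of 2.19 Å in the transition state. The forecast of 2.48 Å for C7-C11 came out 0.29 Å too long.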